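Which bonds does the step `Cl[C:8]([CH:1]=[CH2:3])=[CH2:4].CS(=O)(=O)[C:2]#[C:5]c1ccccc1>>CS(=O)(=O)[C:2]1=[C:5](c2ccccc2)[CH2:3][CH:1]=[C:8](Cl)[CH2:4]1` change, and what barrier belongs to it? Two bonds have to be made, C3-C5 and C4-C2. C3-C1 and C8-C4 drop to single bonds, the triple bond C5-C2 drops to a double bond, and C1-C8 rises to a double bond. The step drawn here, read from left to right, is a Diels-Alder reaction with an alkyne as the dienophile. A second start with the sulfonyl group turned by a quarter turn about its bond to the alkyne carbon led to another saddle point, about as high in electronic energy (b3lyp-d3bj with def2-svp), so the saddle point given here is one of the two found, and its barrier is not shown to be the lowest. One reactant, `[CH2:3]=[CH:1][C:8](=[CH2:4])Cl`, is chloroprene, an open chain of four carbons running C3, C1, C8, C4. Its ends, C3 and C4, are methylene groups with two hydrogens each, C1 carries one hydrogen, and C8 carries the chlorine atom. The other reactant, `CS(=O)(=O)[C:2]#[C:5]c1ccccc1`, is an alkyne whose carbons C2 and C5 carry no hydrogen. C2 bears the methylsulfonyl group, attached through its sulfur atom, and C5 bears the phenyl ring. The chlorine-bearing end of the chain, by way of C4, meets the sulfonyl-bearing alkyne carbon, and the hydrogen-bearing side, by way of C3, meets the phenyl-bearing one. The product, `CS(=O)(=O)[C:2]1=[C:5](c2ccccc2)[CH2:3][CH:1]=[C:8](Cl)[CH2:4]1`, is a six-membered carbon ring with two double bonds separated by the ring methylene groups C3 and C4. The sulfonyl and phenyl groups now stand on one of these double bonds, C2 and C5, and the chlorine atom stands on the other, at C8. Electronic energies in the gas phase, barriers from the separated molecules; both levels on geometries from B3LYP-D3(BJ)/def2-SVP. 7.5 kcal/mol at B3LYP-D3(BJ)/def2-SVP, 11.9 kcal/mol at B3LYP-D3(BJ)/def2-TZVP: this step's barrier moves by +4.4 kcal/mol between the two. In its class the 377 steps computed alike have a median move of +2.9 kcal/mol; the middle eight tenths reach from +2.1 kcal/mol to +4.0 kcal/mol: this step lies over the upper end of that span. On a next step computed alike the B3LYP-D3(BJ)/def2-SVP barrier and the class's median together estimate the barrier that B3LYP-D3(BJ)/def2-TZVP would give, allowance 1.1 kcal/mol: the sum lay that near in eight of ten or more of the steps counted. If nothing is added, this step's barrier at B3LYP-D3(BJ)/def2-SVP is 4.4 kcal/mol off the one at B3LYP-D3(BJ)/def2-TZVP; the sum with the median, 10.4 kcal/mol, is 1.5 kcal/mol off, outside the allowance. This step does not belong to the 377 steps counted.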